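I begin with the drawing: `[cH:7]1[c:2](sc(S(c2ccccc2)(=O)=O)c1-c1ccccc1)CNC.[CH3:1]>>S1[C:2](CNC)[C@H:7]([CH3:1])C(c2ccccc2)=C1S(c1ccccc1)(=O)=O`. C7 carries one hydrogen. Its ring neighbours are C2 and a carbon that bears a phenyl group. C2 carries a methylaminomethyl group and is bonded to the ring sulfur. The phenylsulfonyl group stands on the carbon between the sulfur and the phenyl-bearing carbon. C1 is the carbon of the methyl radical.

What happens here is an attack of a small carbon radical at a ring carbon of a five-membered aromatic ring.

Now the bonds. C7-C1 forms. Nothing breaks as drawn. C2-C7 drops to a single bond. In the product, C7 carries the hydrogen and the methyl group. C2 has three bonds and the unpaired electron.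

Two questions are open. How close is C1 to C7 at the saddle point? How long is C2-C7 in that same picture?

I take the saddle point. It has C7-C1 at 2.15 Å at the saddle and C2-C7 at 1.39 Å in the transition structure. Beside that I set C2-C7 at 1.37 Å at the reactant end, and then C7-C1 at 1.54 Å in the path's last minimum with C2-C7 of length 1.50 Å at the product end.

Now the energy. How high is the climb?

For what comes next, counting starts at the separate molecules, with gas-phase electronic energy. The neural network potential OrbMol v2 provided both energies and geometries. The computation yields a barrier of 7.8 kcal/mol. One initial conformer underlies the barrier.

Where does the step finish? For the step as a whole I have a reaction energy of -17.8 kcal/mol between the separate, relaxed molecules of both sides. The potential approximates ωB97M-V with def2-TZVPD. The energy of the separated reactants was raised by four tenths of a kcal/mol, a shift fitted to DFT on like steps.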